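`COC[N:2]=[N+:8]=[N-:3].C/[CH:9]=[CH:5]/C1CCC1`

A ring of five atoms is where the bonds change here: the three nitrogens N2, N8 and N3 of the azide `COC[N:2]=[N+:8]=[N-:3]` and the two carbons C9 and C5 of the alkene `C/[CH:9]=[CH:5]/C1CCC1`. N2 carries the methoxymethyl group, N3 is the terminal nitrogen, and N8 lies between them. C9 carries the methyl group and C5 the cyclobutyl ring. The two ends of the azide can meet the two ends of the double bond in two ways, and each way gives its own product.

Path 1 joins the atoms as drawn in `COC[N:2]=[N+:8]=[N-:3].C/[CH:9]=[CH:5]/C1CCC1>>COC[N:2]1[N:8]=[N:3][C@@H:5](C2CCC2)[C@@H:9]1C`: the new bonds are N2-C9 and N3-C5, and the methyl group ends up on the carbon bonded to N2. Path 2 joins them as drawn in `COC[N:2]=[N+:8]=[N-:3].C/[CH:9]=[CH:5]/C1CCC1>>COC[N:2]1[N:8]=[N:3][C@H:9](C)[C@H:5]1C1CCC1`: the new bonds are N2-C5 and N3-C9, and the cyclobutyl ring ends up on the carbon bonded to N2. On either path the carbon-carbon double bond of the alkene drops to a single bond, and N2-N8 drops to a single bond as well.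

That leaves three questions. By bond order is meant the Wiberg bond order in the IAO basis, at B3LYP-D3(BJ)/def2-SVP. How far has each new bond come at its transition state? How high is each barrier? Does the calculation separate the two paths?

Start with path 1. On distance, N2-C9 at the transition state of path 1, 2.20 Å, is longer than N3-C5, 2.16 Å. In bond order, N2-C9 has made 30% of its change in bond order at the transition state of path 1, and N3-C5 has made 35% of its change in bond order.

Path 2 meets the same questions with the carbons swapped. On distance, N2-C5 at the transition state of path 2, 2.22 Å, is longer than N3-C9, 2.12 Å. In bond order, N2-C5 has made 29% of its change in bond order at the transition state of path 2, and N3-C9 has made 37% of its change in bond order.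

Where do these two structures stand on the way from the molecules to the rings? The transition state is early in both paths.

With both structures in hand, the energy comes next. Energies are given in electronic energy at ωB97M-V/def2-TZVP//B3LYP-D3(BJ)/def2-SVP in the gas phase and a barrier is counted from the separated molecules, unless something else is named. For the two saddle points, the barrier in electronic energy above the separated molecules at ωB97M-V/def2-TZVP//B3LYP-D3(BJ)/def2-SVP in the gas phase on path 1, 20.4 kcal/mol, and that on path 2, 19.9 kcal/mol, are about the same.

Does that gap separate the paths? The barrier in electronic energy above the separated molecules at ωB97M-V/def2-TZVP//B3LYP-D3(BJ)/def2-SVP in the gas phase of path 2 and that of path 1 lie 0.5 kcal/mol apart, which counts as about the same. Path 2 and path 1 lie too close to name a winner.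

What about the far end of each path? The two product rings differ in which carbon is bonded to N2 and which to N3. In the calculation, the reaction energy in electronic energy between the separate, relaxed molecules of the two sides at ωB97M-V/def2-TZVP//B3LYP-D3(BJ)/def2-SVP in the gas phase on path 1, -35.0 kcal/mol, and that on path 2, -35.1 kcal/mol, are about the same.

One last comparison remains. The barrier in electronic energy above the separated molecules at B3LYP-D3(BJ)/def2-SVP in the gas phase on path 1, 13.3 kcal/mol, and that on path 2, 12.3 kcal/mol, are about the same.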